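In `O=C1C=CC(=O)[C:1](Br)=[CH:8]1` a bromine sits on C1, and in `O=C1C=CC(=O)[C:1](F)=[CH:8]1` a fluorine sits on the same carbon. That is the one change. The ring double bond C8-C1 is the one that reacts, and its other carbon, C8, carries a hydrogen. The partner in both reactions is the diene `[CH2:9]=[CH:5][C:2](=[CH2:3])Cl`, with its chlorine on C2 and its two methylene ends at C3 and C9. Two bonds form: C9-C8 and C3-C1. The halogen stands directly on an atom that takes on a new bond. In both reactions the reacting atoms form a ring of six atoms at the transition state, in an endo arrangement.

What should the exchange of bromine for fluorine do to the barrier? The forecaster reasoned that fluorine would push lone-pair density into the quinone pi system more effectively than bromine. That donation should blunt the electrophilicity of C1 and make the fluoro quinone a poorer partner. Bromine should also gain dispersion contact with the approaching diene in the compact endo arrangement. The forecaster judged that the extra size of bromine on C1 would carry only a small penalty. The forecaster concluded that the bromo quinone would reach the transition state more easily, and it guessed the size of that gap.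

Energies are given in electronic energy at ωB97M-V/def2-TZVP//B3LYP-D3(BJ)/def2-SVP in the gas phase, unless something else is named, and a barrier is counted from the separated molecules. On the direction of the effect, the blind forecast that the bromo member would have the lower barrier holds: the barrier in electronic energy above the separated molecules at ωB97M-V/def2-TZVP//B3LYP-D3(BJ)/def2-SVP in the gas phase for the fluoro member, 15.6 kcal/mol, is higher than that for the bromo member, 14.4 kcal/mol. The blind forecast of 1.5 kcal/mol for the gap by which the bromo member would lie below the other, both barriers taken in electronic energy above the separated molecules at ωB97M-V/def2-TZVP//B3LYP-D3(BJ)/def2-SVP in the gas phase, came out 0.3 kcal/mol too large, which counts as a hit. In the calculation, the barrier in electronic energy above the separated molecules at ωB97M-V/def2-TZVP//B3LYP-D3(BJ)/def2-SVP in the gas phase of the fluoro member lies 1.2 kcal/mol above that of the bromo member.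

The halogen stands on C1. The next bond to ask about is C3-C1. In the optimised structures, C3-C1 at the transition state of the bromo member, 2.35 Å, is longer than that bond at the transition state of the fluoro member, 2.28 Å. The other forming bond is C9-C8, at the carbon that carries the hydrogen, and here C9-C8 at the transition state of the fluoro member, 2.17 Å, is longer than that bond at the transition state of the bromo member, 2.12 Å. Each structure can also be read on its own. Within the first, C3-C1 at the transition state of the bromo member, 2.35 Å, is longer than C9-C8, 2.12 Å. Likewise, C3-C1 at the transition state of the fluoro member, 2.28 Å, is longer than C9-C8, 2.17 Å.

By bond order is meant the Wiberg bond order in the IAO basis, at B3LYP-D3(BJ)/def2-SVP. How far have the new bonds come at this point? Measured that way, the mean share of their change in bond order that the two forming bonds have made at the transition state of the bromo member, 36%, and that at the transition state of the fluoro member, 34%, are about the same, and the transition state is early in both members. How evenly do the two bonds develop? The synchronicity at the transition state of the fluoro member, 0.91, is larger than that at the transition state of the bromo member, 0.83.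

Where does the step end? In the products C5-C2 has become a double bond, while C9-C5, C2-C3 and C8-C1 are single bonds. The reaction energy in electronic energy between the separate, relaxed molecules of the two sides at ωB97M-V/def2-TZVP//B3LYP-D3(BJ)/def2-SVP in the gas phase for the bromo member, -46.9 kcal/mol, and that for the fluoro member, -46.7 kcal/mol, are about the same.

Does the barrier go along with the C3-C1 distance at the transition state?

In this pair the lower barrier in electronic energy above the separated molecules at ωB97M-V/def2-TZVP//B3LYP-D3(BJ)/def2-SVP in the gas phase goes with the longer C3-C1 distance at the transition state.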